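Two bonds have to form in `O=C1CC[N+:3](=[CH2:8])[N-:2]1.C/[N:6]=[CH:4]/CCC#N>>C[N:6]1[N:2]2C(=O)CC[N:3]2[CH2:8][C@H:4]1CCC#N`: C8-C4 and N2-N6. C8-N3 drops to a single bond, and C4-N6 drops to a single bond as well. In the drawn reactant N3 carries the positive formal charge and N2 the negative one; the product as drawn has neither charge. As drawn, from left to right, this step is a 1,3-dipolar cycloaddition of an azomethine imine to an imine. This way round is one of two ways in which these two partners could add; calculation alone does not settle which way such partners take in an experiment. The saddle point treated here is the endo one.

A sceptic wants three things settled before trusting any figure for it. Which kind of energy is being quoted? Counted from where? And where does the path end relative to its start?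

The convention comes first: energies are given in electronic energy at ωB97M-V/def2-TZVP//B3LYP-D3(BJ)/def2-SVP in the gas phase and a barrier is counted from the separated molecules, unless something else is named. With that fixed, the calculation assigns the step a 24.3 kcal/mol barrier above the separated molecules, in electronic energy at ωB97M-V/def2-TZVP//B3LYP-D3(BJ)/def2-SVP in the gas phase. What do the vibrations of the molecules contribute to such a figure? With zero-point energy counted, the step shows a 26.0 kcal/mol barrier above the separated molecules, in electronic energy with zero-point energy at ωB97M-V/def2-TZVP//B3LYP-D3(BJ)/def2-SVP in the gas phase. Next is the enthalpy, and the saddle point carries a 25.3 kcal/mol barrier above the separated molecules, in enthalpy at ωB97M-V/def2-TZVP//B3LYP-D3(BJ)/def2-SVP in the gas phase.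

What happens once free energy takes the place of enthalpy? The harmonic treatment answers with a 39.7 kcal/mol barrier above the separated molecules, in free energy (harmonic, 1 atm) at ωB97M-V/def2-TZVP//B3LYP-D3(BJ)/def2-SVP in the gas phase. At B3LYP-D3(BJ)/def2-SVP in the gas phase, free energy (harmonic, 1 atm) in place of electronic energy raises the barrier, counted from the separated molecules, by 15.4 kcal/mol. Can the low modes be trusted as harmonic? Treated separately, they leave the step with a 40.2 kcal/mol barrier above the separated molecules, in free energy (low modes after Grimme, 1 atm) at ωB97M-V/def2-TZVP//B3LYP-D3(BJ)/def2-SVP in the gas phase.

One question remains open, that of the reference state. The standard state of a free energy for dissolved species names the reference concentration of each species, fixed as an amount per litre in place of a fixed pressure of gas. On that reference, the harmonic treatment returns a 37.8 kcal/mol barrier above the separated molecules, in free energy (harmonic, 1 M) at ωB97M-V/def2-TZVP//B3LYP-D3(BJ)/def2-SVP in the gas phase. With the low modes treated separately as well, the step comes out with a 38.3 kcal/mol barrier above the separated molecules, in free energy (low modes after Grimme, 1 M) at ωB97M-V/def2-TZVP//B3LYP-D3(BJ)/def2-SVP in the gas phase.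

Where does the step lead? The path has a reaction energy of 0.0 kcal/mol between the minima at the two ends of the path, in electronic energy at B3LYP-D3(BJ)/def2-SVP in the gas phase. The step has a reaction energy of -3.5 kcal/mol between the minima at the two ends of the path, in electronic energy at ωB97M-V/def2-TZVP//B3LYP-D3(BJ)/def2-SVP in the gas phase.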